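Look at the board with me: `c1ccc([C:6]2=[CH:4]C[CH:7]=[CH:2]2)cc1.CC(=O)[C:5]#[CH:9]>>CC(=O)[C:5]1=[CH:9][C@H:4]2C[C@@H:7]1[CH:2]=[C:6]2c1ccccc1`. On the left you have a five-membered ring with a phenyl group on C6, and C6 is bonded to both C4 and C2. Its partner is an alkyne with an acetyl group on C5, and C9 carries a hydrogen. Which bonds have to change? C7-C5 and C4-C9 form, and at the transition state the reacting atoms make a ring of six atoms. C2-C6 rises to a double bond, C7-C2 and C6-C4 each drop to a single bond, and the triple bond C5-C9 drops to a double bond.

As drawn, from left to right, this step is a Diels-Alder reaction with an alkyne as the dienophile.

Turning an acyl group about its bond to the alkyne carbon can give more than one saddle point, and only one of them is given here, so its barrier is not shown to be the lowest; in a check of twelve reactions of ester and ketone alkynes (b3lyp-d3bj with def2-svp, three starts each, one group turned) two or three were found, the next about as high as the lowest on ten.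

How high should the barrier be? The forecaster reasoned that the acetyl group would lower the empty orbital of the alkyne. It reasoned that the phenyl group would raise the filled orbital of the diene. The forecaster thought the ring would hold the diene in its reactive shape and keep the barrier low. Bending the linear alkyne should cost something. And the energy of reaction? The forecaster expected a strongly exothermic step because new sigma bonds replace pi bonds. It reasoned that the bicyclic product frame would give back some of that gain.

Now to the calculation, and fix the convention: unless the sentence names something else, read every energy as electronic energy at ωB97M-V/def2-TZVP on geometries from B3LYP-D3(BJ)/def2-SVP in the gas phase and every barrier as measured from the separated molecules. Take the saddle point, and the bare electronic energy gives a 14.2 kcal/mol barrier at ωB97M-V/def2-TZVP//B3LYP-D3(BJ)/def2-SVP in the gas phase, in electronic energy, above the separated molecules. The blind forecast of 14.0 kcal/mol for the barrier in electronic energy above the separated molecules at ωB97M-V/def2-TZVP//B3LYP-D3(BJ)/def2-SVP in the gas phase was 0.2 kcal/mol too low, which counts as a hit.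

But which barrier have you just quoted? Go through the kinds of energy in turn. Zero-point energy brings you to a 15.5 kcal/mol barrier at ωB97M-V/def2-TZVP//B3LYP-D3(BJ)/def2-SVP in the gas phase, in electronic energy with zero-point energy, above the separated molecules. Enthalpy gives a 15.2 kcal/mol barrier at ωB97M-V/def2-TZVP//B3LYP-D3(BJ)/def2-SVP in the gas phase, in enthalpy, above the separated molecules. Free energy comes next, and the harmonic treatment gives a 27.8 kcal/mol barrier at ωB97M-V/def2-TZVP//B3LYP-D3(BJ)/def2-SVP in the gas phase, in free energy (harmonic, 1 atm), above the separated molecules.

What about the soft vibrations? The treatment of low modes after Grimme gives each vibration an entropy between that of a harmonic oscillator and that of a free rotor, closer to the rotor the softer the vibration, while zero-point energy and enthalpy stay harmonic. That treatment yields a 29.0 kcal/mol barrier at ωB97M-V/def2-TZVP//B3LYP-D3(BJ)/def2-SVP in the gas phase, in free energy (low modes after Grimme, 1 atm), above the separated molecules. Switch the standard state, and the harmonic count becomes a 25.9 kcal/mol barrier at ωB97M-V/def2-TZVP//B3LYP-D3(BJ)/def2-SVP in the gas phase, in free energy (harmonic, 1 M), above the separated molecules. The same switch under the Grimme treatment leaves you at a 27.1 kcal/mol barrier at ωB97M-V/def2-TZVP//B3LYP-D3(BJ)/def2-SVP in the gas phase, in free energy (low modes after Grimme, 1 M), above the separated molecules.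

From where do you count, and how far apart do the two zeros lie? Counted from the complex of the two partners the barrier in electronic energy at B3LYP-D3(BJ)/def2-SVP in the gas phase is 8.5 kcal/mol higher than counted from the separated molecules. The depth of the complex is no sharp number here: in a double-zeta basis close partners borrow each other's basis functions, and that lowers both the complex and the transition state by a few kcal/mol against the separated molecules. Take the other zero, and the calculation puts a 20.7 kcal/mol barrier at ωB97M-V/def2-TZVP//B3LYP-D3(BJ)/def2-SVP in the gas phase, in electronic energy, above the complex of the two partners. The Grimme treatment gives a 22.3 kcal/mol barrier at ωB97M-V/def2-TZVP//B3LYP-D3(BJ)/def2-SVP in the gas phase, in free energy (low modes after Grimme, 1 atm), above the complex of the two partners.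

Where does the step lead?

The step has a -42.6 kcal/mol reaction energy at ωB97M-V/def2-TZVP//B3LYP-D3(BJ)/def2-SVP in the gas phase, in electronic energy, between the separate, relaxed molecules of the two sides. The blind forecast of -38.0 kcal/mol for the reaction energy in electronic energy between the separate, relaxed molecules of the two sides at ωB97M-V/def2-TZVP//B3LYP-D3(BJ)/def2-SVP in the gas phase was 4.6 kcal/mol too high. The path has a -34.0 kcal/mol reaction energy at ωB97M-V/def2-TZVP//B3LYP-D3(BJ)/def2-SVP in the gas phase, in electronic energy, between the minima at the two ends of the path. You also find a -33.3 kcal/mol reaction energy at B3LYP-D3(BJ)/def2-SVP in the gas phase, in electronic energy, between the minima at the two ends of the path.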